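What happens when these two molecules meet, and how high is the climb?

Let us go slowly and start with the drawing, `O=c1o[cH:4][c:7](Cl)[cH:8][cH:6]1.c1csc([C:2]#[CH:5])c1>>O=C1O[C@H:4]2[C:7](Cl)=[CH:8][C@@H:6]1[CH:5]=[C:2]2c1cccs1`, and with what sits on the reacting atoms. In `O=c1[cH:6][cH:8][c:7](Cl)[cH:4]o1`, C4 carries a hydrogen and is bonded to the ring oxygen. C6 also carries a hydrogen and sits next to the carbonyl carbon. The chlorine sits on C7, between C4 and C8. In `[CH:5]#[C:2]c1cccs1`, C2 carries the thiophene ring and C5 is the terminal alkyne carbon. Two bonds form, C6-C5 and C4-C2. In the drawn product a double bond joins C7 to C8 and another joins C5 to C2.

The step drawn here, read from left to right, is a Diels-Alder reaction of a 2-pyrone with an alkyne.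

From the structures alone, a forecaster would weigh costs against help. The forecaster reasoned that the pyrone ring would have to give up its ring stabilisation and that the alkyne would be reluctant because its two linear carbons must bend. The forecaster argued that the chlorine on C7 would draw density from the ring and that the thiophene ring would push density into the alkyne. That match should lower the barrier somewhat. The forecaster expected C6-C5 to change before C4-C2 because C5 would carry the larger reactive coefficient of the alkyne. The barrier should then come from setting the two costs against that match. The forecaster expected a central transition state because neither partner would be strongly activated. It expected one concerted passage with no pause at a zwitterionic intermediate.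

Now to the calculation. For everything from here on, the level is B3LYP-D3(BJ)/def2-SVP in the gas phase and the energies are given in electronic energy, unless something else is named; a barrier is counted from the complex of the two partners. The bond orders are of Wiberg's kind, in the IAO basis and the charges are IAO charges.

Look at the pairs C6 with C5 and C4 with C2: 24% into the stretch of the path in which the bonds change, the electronic energy at B3LYP-D3(BJ)/def2-SVP in the gas phase stands at 22.2 kcal/mol above the complex of the two partners; C6-C5 is 2.31 Å long (bond order 0.19), C4-C2 is 2.49 Å long (0.14).

Where does the transition state lie? The transition state lies at 40% of the stretch of the path in which the bonds change. On its place along the path, the blind forecast that the transition state would be central does not hold: judged by how far the bond changes have come at the transition state, 34% on average (under 40% early, over 60% late), the transition state is early; the per cent of the stretch says where it lies on the way, which is another measure.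

How high is the top of the path? The climb comes out as a barrier in electronic energy above the complex of the two partners at ωB97M-V/def2-TZVP//B3LYP-D3(BJ)/def2-SVP in the gas phase that comes to 28.2 kcal/mol. Beside it stands a barrier in electronic energy above the complex of the two partners at B3LYP-D3(BJ)/def2-SVP in the gas phase that comes to 25.1 kcal/mol. The blind forecast of 26.0 kcal/mol for the barrier in electronic energy above the complex of the two partners at B3LYP-D3(BJ)/def2-SVP in the gas phase was 0.9 kcal/mol too high, which counts as a hit.

For the two new bonds, C6-C5 reaches half of its change at 48% of the stretch of the path in which the bonds change, and C4-C2 reaches half of its change at 55% of that stretch. The blind forecast that C6-C5 would change before C4-C2 along the path has the numbers leaning in its favour: they put C6-C5 ahead, though not by enough on every measure for a firm call.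

And the shape of the path? The forecast that the path would run in one stage holds: the path runs in one stage.

Return once more to C6-C5 and C4-C2, at the close of the stretch: 100% into the stretch of the path in which the bonds change, the electronic energy at B3LYP-D3(BJ)/def2-SVP in the gas phase stands at 19.0 kcal/mol below the complex of the two partners; C6-C5 is 1.59 Å long (bond order 0.95), C4-C2 is 1.63 Å long (0.91).

At 100% of that stretch the path is not yet at its end: the energy there lies 13.1 kcal/mol above the minimum at the product end of the path. The calculation gives a -32.1 kcal/mol reaction energy in electronic energy between the minima at the two ends of the path at B3LYP-D3(BJ)/def2-SVP in the gas phase.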